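We begin at the reactant end of the path, with both partners whole on the board and every drawn bond where it stands. On the left we have the nitrone `CC(=O)/[CH:2]=[N+:7](/C)[O-:6]`. C2 carries a ketone carbonyl group and one hydrogen, and a double bond joins it to N7. N7 bears the formal positive charge and a methyl group, and O6 on N7 bears the formal negative charge. Beside it we draw the alkene `CS(=O)(=O)[C:3](C)=[CH2:4]`. C3 carries a methyl group and a methylsulfonyl group, and a double bond joins it to C4, a methylene end. Written as one line, the step is `CC(=O)/[CH:2]=[N+:7](/C)[O-:6].CS(=O)(=O)[C:3](C)=[CH2:4]>>CC(=O)[C@@H:2]1[N:7](C)[O:6][C@@:3](C)(S(C)(=O)=O)[CH2:4]1`.

As drawn, from left to right, this step is a 1,3-dipolar cycloaddition of a nitrone to an alkene.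

Reading across that line, we see two bonds to make: C2-C4 forms and O6-C3 forms. C2-N7 drops to a single bond, and C4-C3 drops to a single bond. So a ring closes: the product holds five ring atoms, C2, N7, O6, C3 and C4, with the carbonyl group still on C2 and both the methyl and the methylsulfonyl group still on C3. What stays open for us at the board is where the transition state comes, how far the bond changes have got there, and how high it stands. The transition state we follow is endo, with the methylsulfonyl group as the reference group, and s-trans at the carbonyl group on C2.

We need our terms on the board as we set off. The setting, unless another is named: electronic energy, B3LYP-D3(BJ)/def2-SVP, the gas phase, with a barrier measured from the complex of the two partners. Bond orders are Wiberg bond orders in the IAO basis and charges are IAO charges. The path has a single stage.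

Now we look at the pairs C2 and C4, O6 and C3. 27% of the way along the stretch of the path in which the bonds change, the electronic energy at B3LYP-D3(BJ)/def2-SVP in the gas phase lies 11.4 kcal/mol above the complex of the two partners; C2-C4 measures 2.36 Å (bond order 0.18), O6-C3 measures 2.36 Å (0.14).

Along the stretch in which C2-C4 and O6-C3 form, where does the transition state lie? The transition state comes at 48% of the stretch of the path in which the bonds change. How far have the bond changes around C2 and C3 come there? Judged by how far the bond changes have come at the transition state, 39% on average (under 40% early, over 60% late), the transition state is early; the per cent of the stretch says where it lies on the way, which is another measure. How high does the path stand at the saddle point that joins C2 to C4 and O6 to C3? The calculation gives a barrier of 15.1 kcal/mol at B3LYP-D3(BJ)/def2-SVP in the gas phase, in electronic energy, above the complex of the two partners. Right beside it stands a barrier of 17.2 kcal/mol at ωB97M-V/def2-TZVP//B3LYP-D3(BJ)/def2-SVP in the gas phase, in electronic energy, above the complex of the two partners.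

Past the saddle point, we look again at C2-C4 and O6-C3. 73% of the way along the stretch of the path in which the bonds change, the electronic energy at B3LYP-D3(BJ)/def2-SVP in the gas phase lies 4.8 kcal/mol above the complex of the two partners; C2-C4 measures 1.70 Å (bond order 0.82), O6-C3 measures 1.92 Å (0.60).

At 73% of that stretch the path is not yet at its end: the energy there lies 26.3 kcal/mol above the minimum at the product end of the path. The whole step comes out with a -21.5 kcal/mol reaction energy at B3LYP-D3(BJ)/def2-SVP in the gas phase, in electronic energy, between the minima at the two ends of the path.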